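`Brc1ccc([S@+:8]([CH2-:6])[CH2:7][CH3:4])cc1>>Brc1ccc([S:8][CH3:6])cc1.[CH2:7]=[CH2:4]`

`F[C:2](F)(F)[S@+:8]([CH2-:6])[CH2:7][CH3:4]>>F[C:2](F)(F)[S:8][CH3:6].[CH2:7]=[CH2:4]`

As drawn, from left to right, either reaction is an alpha',beta elimination of a free sulfonium ylide over five centres, the ylide carbon taking the beta hydrogen, giving an alkene and a sulfide.

The single change between the two structures is the group on S8: a benzene ring with bromine para to sulfur in the 4-bromophenyl member, and a carbon bearing three fluorines, C2, in the trifluoromethyl member. The remaining atoms of the reactants are the same in both. S8 carries a formal positive charge and three carbon substituents: the varied group, the methylene carbon C6 with its formal negative charge, and an ethyl group attached through C7, whose methyl carbon is C4. H4 is one of the hydrogens on C4. In each reaction one bond forms and two break: H4-C6 forms, H4-C4 breaks and C7-S8 breaks. C4-C7 rises to a double bond. The varied group is bonded directly to S8, an atom that loses its bond to C7, and it has no bond to C4, C6, C7 or H4. Each reaction gives ethene, made up of C4 and C7, and a neutral sulfide in which S8 keeps the varied group and C6, now a methyl carbon carrying the former H4: methyl 4-bromophenyl sulfide from the 4-bromophenyl member, and methyl trifluoromethyl sulfide from the trifluoromethyl member.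

The geometries come from the gas phase for both media; a barrier means, for both members, the height above the reactant at its lowest located minimum; all barriers here are electronic energies from one level, B3LYP-D3(BJ)/def2-SVP; two barriers that lie 1.0 kcal/mol or less apart count as too close to call. The barriers in the gas phase are 12.0 kcal/mol for the 4-bromophenyl member and 13.3 kcal/mol for the trifluoromethyl member; the 4-bromophenyl member's is the lower by 1.3 kcal/mol. In a conductor-like polarizable continuum model of toluene the calculation gives 12.8 kcal/mol for the 4-bromophenyl member and 14.2 kcal/mol for the trifluoromethyl member; the gap is 1.4 kcal/mol, and the lower barrier is the 4-bromophenyl member's. From the gas phase to the conductor-like model of toluene the 4-bromophenyl member's barrier moves by +0.8 kcal/mol and the trifluoromethyl member's by +0.9 kcal/mol; taken as the trifluoromethyl member's barrier less the 4-bromophenyl member's, the gap is +1.3 kcal/mol in the gas phase and +1.4 kcal/mol in the conductor-like model of toluene, a move of 0.1 kcal/mol. Taking the counted pairs of the class together, 51 pairs of 49 reactions, by size, the median move is 0.6 kcal/mol for a barrier and 0.1 kcal/mol for a gap, and eight gaps of ten move by 0.5 kcal/mol or less; 17 of the pairs have a gap that is called in the gas phase: in the conductor-like model of toluene the order is kept in 15 of these, turned round in none and too close to call in 2; this pair is among those counted. Where a further pair of the class comes in, the gap in the conductor-like model of toluene is usually found within 0.5 kcal/mol of the gap in the gas phase; the barriers themselves move at least twice as far: 0.6 kcal/mol in the median against 0.1 kcal/mol; these numbers are on the change of medium alone, not on how true the continuum model is. The gap of this pair moves by 0.1 kcal/mol, which lies within the 0.5 kcal/mol that covers eight cases of ten; and the order stands: the lower barrier is the 4-bromophenyl member's in the gas phase and in the conductor-like model of toluene.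

How often such an estimate holds was counted on some computed cases of the class; for further cases it may hold less often.

The gas-phase barriers are better taken from ωB97M-V/def2-TZVP, which on the same geometries gives 20.5 kcal/mol for the 4-bromophenyl member and 21.9 kcal/mol for the trifluoromethyl member.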